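In `COC(=O)[C:2]1=[CH:6][C@H:8]2[C@@H](Br)[C@@H](C)[C@@H:5]1[O:3][C:4]2=O>>COC(=O)[C:2]1=[CH:5][C@H](C)[C@H](Br)[CH:8]=[CH:6]1.O=[C:4]=[O:3]`, the methyl ester group sits on the alkene carbon C2, whose partner in the double bond, C6, bears one hydrogen; the bromine and the methyl group each stand on a saturated ring carbon, the first joined to C8 and the second to C5. The step drawn here, read from left to right, is a retro-Diels-Alder loss of carbon dioxide from the bicyclic adduct of a 2-pyrone and an alkene.

C5 and C8 are the two bridgehead carbons, and each bears one hydrogen. Three links of two atoms join them: C2 and C6, the two saturated ring carbons, and O3 and C4. C5 carries the ring oxygen O3, while C8 carries C4, the lactone carbonyl carbon, which also bears an exocyclic oxygen through a double bond. The first two links make up a six-membered carbocycle, and O3 and C4 span it as a lactone bridge.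

Two bonds break: C8-C4 and C5-O3. O3 and C4 depart in carbon dioxide, `O=[C:4]=[O:3]`, where O3-C4 rises to a double bond. In the carbocycle, C8-C6 rises to a double bond, C2-C5 rises to a double bond, and C6-C2 drops to a single bond. The product `COC(=O)[C:2]1=[CH:5][C@H](C)[C@H](Br)[CH:8]=[CH:6]1` is a cyclohexadiene in which C5 and C8 are now alkene carbons bearing one hydrogen each, and C2 bears the ester group on the new double bond to C5.

Electronic energies in the gas phase, barriers from the reactant at its lowest located minimum; both levels on geometries from B3LYP-D3(BJ)/def2-SVP. This step's barrier reads 32.2 kcal/mol at B3LYP/def2-SVP and 32.5 kcal/mol at B3LYP-D3(BJ)/def2-SVP, a move by +0.3 kcal/mol. The 244 steps of its class computed alike show -0.3 kcal/mol in the median for that change, eight of ten between -0.7 kcal/mol and +0.2 kcal/mol: this step lies over the upper end of that span. The class's median move is small, -0.3 kcal/mol, so it is the allowance that counts; for a next step computed alike expect the barrier at B3LYP-D3(BJ)/def2-SVP within 0.5 kcal/mol of its barrier at B3LYP/def2-SVP plus the class's median: eight of ten or more of the counted steps lay inside. Taken as it is, this step's barrier at B3LYP/def2-SVP misses the one at B3LYP-D3(BJ)/def2-SVP by 0.3 kcal/mol; once the median is added the distance is 0.6 kcal/mol (the sum: 31.9 kcal/mol): outside the allowance; here the barrier at B3LYP/def2-SVP taken as it is lies nearer than the sum. This step is itself among the 244 steps counted.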